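Reading the drawn step `C[C:3](C)=[O+:6][O-:2].COC(=O)C1([SH:4])CC1>>COC(=O)C1([S:4][C:3](C)(C)[O:6][OH:2])CC1`, C3-S4 forms, O2-H4 forms and S4-H4 breaks. C3-O6 drops to a single bond.

As drawn, from left to right, this step is an addition of the S-H bond of a single thiol molecule across a carbonyl oxide, computed in the gas phase.

Partner A is `C[C:3](C)=[O+:6][O-:2]`, which bears O2, C3 and O6, and partner B is `COC(=O)C1([SH:4])CC1`, which bears S4 and H4.

What sits around the reacting atoms? In partner A, C3 carries two methyl groups and a double bond to O6. O6 bears a formal positive charge and O2 a formal negative one. Partner B contains a three-membered carbon ring, and one ring carbon also bears the ester group. That same carbon carries S4, and S4 carries H4. In the product, C3 is bonded to S4, to both methyl groups and to O6, while O6 is joined to O2, which now carries the former H4.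

Sulfur has to reach C3 and the hydrogen has to pass from S4 to O2. Do these events belong to one passage, or does an intermediate stand between them? Here, the path has a single stage.

What does the transition state look like? The optimised structure has C3-S4 at 2.76 Å and O2-H4 at 1.43 Å and S4-H4 at 1.51 Å at the transition state. Beside these distances stand an S4-H4 distance of 1.39 Å at the reactant end of the path, a C3-S4 distance of 1.88 Å at the product end of the path and an O2-H4 distance of 0.98 Å.

How far has each bond come on the way from reactant to product? In the figures that follow, bond orders are Wiberg bond orders in the IAO basis and charges are IAO charges, at B3LYP-D3(BJ)/def2-SVP. Taking the new bond to sulfur, C3-S4 has covered 21% of the way to its product bond order at the transition state. On the oxygen side, O2-H4 has covered 25% of the way to its product bond order. For the bond being broken, S4-H4 has covered 23% of the way to its product bond order. Overall, on average the three forming and breaking bonds stand at 23% of their change in bond order, and the transition state is early. Between C3 and O6 the calculation has a bond order of 1.40 for C3-O6 at the transition state.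

Does one of the two bonds at H4 move first? In the computed path, along the path O2-H4 and S4-H4 change together, and O2-H4 and S4-H4 are about equally far along at the transition state.

Which atoms carry the motion across the barrier? The transition state has a single imaginary frequency of 513i cm-1. Within this mode, O2-H4 makes up 66% of the stretching of the three forming and breaking bonds in the imaginary mode, and S4-H4 makes up 32% of the stretching of the three forming and breaking bonds in the imaginary mode, while C3-S4 makes up 3% of the stretching of the three forming and breaking bonds in the imaginary mode.

Which partner gives up charge on the way there? In the computed structure, partner A has given up 0.05 e of charge at the transition state, and partner B has taken up 0.05 e of charge at the transition state.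

How high is the pass? For the energies, unless something else is named, barriers are counted from the complex of the two partners and given in electronic energy, in the gas phase, at ωB97X-D/def2-SVP//B3LYP-D3(BJ)/def2-SVP. The calculation gives a barrier that comes to 7.1 kcal/mol in electronic energy above the complex of the two partners at ωB97X-D/def2-SVP//B3LYP-D3(BJ)/def2-SVP in the gas phase.

And where does the step end? The path closes with a -29.5 kcal/mol reaction energy in electronic energy between the minima at the two ends of the path at ωB97X-D/def2-SVP//B3LYP-D3(BJ)/def2-SVP in the gas phase.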